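Which bonds change in this step, and how high is its barrier?

Start with what sits on the reacting atoms in the reaction as drawn: `COC(=O)[C@@:1]12[C@@H](C)[C@H](Cl)[C@@H:2]([CH:3]=[CH:5]1)[O:9][C:4]2=O>>COC(=O)[C:1]1=[CH:5][CH:3]=[CH:2][C@@H](Cl)[C@@H]1C.O=[C:4]=[O:9]`. As drawn, from left to right, this step is a retro-Diels-Alder loss of carbon dioxide from the bicyclic adduct of a 2-pyrone and an alkene.

C1 is a quaternary carbon: it bears the methyl ester group and is bonded to C5, to C4 and to the ring carbon that carries the methyl group. C2 bears one hydrogen and is bonded to C3, to O9 and to the ring carbon that carries the chlorine atom. C1 and C2 are the two bridgeheads, and three bridges of two atoms join them. One is C5 and C3, linked by a double bond. One is C4 and O9, where C4 also bears a carbonyl oxygen. The third is the pair of carbons with the methyl group and the chlorine atom.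

Two bonds break: C1-C4 and C2-O9. C4 leaves with both its oxygens as carbon dioxide, `O=[C:4]=[O:9]`. O9-C4 rises to a double bond. The six-membered ring that stays behind is `COC(=O)[C:1]1=[CH:5][CH:3]=[CH:2][C@@H](Cl)[C@@H]1C`. In this ring C5-C3 drops to a single bond, while C1-C5 and C3-C2 each rise to a double bond. C1, with its ester group, and C2, with its hydrogen, are now double-bond carbons.

B3LYP-D3(BJ)/def2-SVP, gas phase, for energies, geometries and harmonic frequencies alike; in this class one molecule passes through the saddle point, and both barriers count from the reactant at its lowest located minimum. The zero-point energy is the vibrational energy left at absolute zero; the saddle point's share less the starting point's is added to the electronic barrier. This step's barrier: 31.0 kcal/mol in electronic energy, 28.5 kcal/mol with zero-point energy; the correction is -2.5 kcal/mol. Counted over 413 of the class's steps, the correction has a median of -2.6 kcal/mol; the middle four fifths reach from -2.7 kcal/mol to -2.4 kcal/mol; the step told here lies inside that range. Taking 2.6 kcal/mol off the electronic barrier of each of these steps gave the one with zero-point energy to within 0.2 kcal/mol in at least four cases in five: the margin to keep. Here: 31.0 kcal/mol less 2.6 kcal/mol leaves 28.4 kcal/mol, against 28.5 kcal/mol computed: 0.1 kcal/mol apart, inside the margin. On the same geometries the more reliable ωB97M-V/def2-TZVP gives this step an electronic barrier of 38.2 kcal/mol.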